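The forecaster thought at once of one question: what leaves the bicycle, and what remains? The step as drawn is `C[C@@:6]12[CH:1]=[CH:9][C@@H:2]([C:3](=O)[O:5]1)[CH:7]=[C:8]2C(F)(F)F>>C[c:6]1[cH:1][cH:9][cH:2][cH:7][c:8]1C(F)(F)F.O=[C:3]=[O:5]`. The step drawn here, read from left to right, is a retro-Diels-Alder loss of carbon dioxide from the bicyclic adduct of a 2-pyrone and an alkyne.

Read the left side atom by atom. C2 and C6 are the two bridgeheads. C2 bears a hydrogen and C6 bears the methyl group. One bridge between them runs from C2 through the carbonyl carbon C3 to the oxygen O5 and on to C6. The other two links run through C1 and C9 on one side and through C7 and C8 on the other, and C8 carries the trifluoromethyl group. On the right stand carbon dioxide and a six-membered carbon ring with its methyl and trifluoromethyl groups on neighbouring carbons. Two bonds must break for that: C2-C3 and C6-O5.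

What should such a change cost, and what should its transition state look like? The forecaster reasoned that the new aromatic ring and the release of carbon dioxide would supply an enormous driving force. The transition state should then lie on the reactant side and be early, with both bonds stretched moderately. The forecaster argued that the aromatic ring would already be felt at the transition state, and that this would hold the barrier down. The forecaster judged that a carbon-oxygen bond at a tertiary carbon would be weak. Its cleavage should be assisted by negative charge on the departing side. C6-O5 was thought to reach the longer distance at the transition state, and C2-C3 should stay at the shorter one.

What has to be known to test any of this? A stretch needs a starting point. The bicycle has a C2-C3 distance of 1.55 Å at the reactant end of the path and a C6-O5 distance of 1.48 Å.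

Is there one motion that breaks both bonds? The transition state has a single imaginary frequency of 529i cm-1. C2-C3 makes up 48% of the stretching of the two breaking bonds in the imaginary mode, and C6-O5 makes up 52% of the stretching of the two breaking bonds in the imaginary mode. The path runs in one stage.

How long are the two bonds at that point? For the carbon-carbon bond the optimised structure has a C2-C3 distance of 1.74 Å at the transition state, and the forecast of 2.10 Å for C2-C3 came out 0.36 Å too long. Next stands a C6-O5 distance of 1.93 Å. The forecast of 2.30 Å for C6-O5 came out 0.37 Å too long.

A distance tells where the atoms are, and how much of each bond remains is a separate question. Bond orders are Wiberg bond orders in the IAO basis and charges are IAO charges, at B3LYP-D3(BJ)/def2-SVP. Here the bond order of C2-C3 at the transition state, 0.65, is larger than that of C6-O5, 0.44. Measured against the whole change, C2-C3 stands at 27% of its change in bond order at the transition state, and C6-O5 stands at 50% of its change in bond order. C6-O5 is further along than C2-C3 at the transition state. The two breaking bonds have made 39% of their change in bond order on average at the transition state, and beside this stands a synchronicity of 0.71 at the transition state. The blind forecast that the transition state would be early holds: the transition state is early.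

What of the atoms that stay? Within the ring, the two bonds drawn double on the left show a bond order of 1.73 for C9-C1 at the transition state and a bond order of 1.68 for C7-C8. At C2 the ring bonds have a bond order of 1.09 for C2-C9 and a bond order of 1.10 for C2-C7. At C6 they have a bond order of 1.14 for C1-C6 and a bond order of 1.11 for C6-C8. The departing carbon dioxide has a bond order of 1.40 for O5-C3.

How much energy is at stake, and how high is the climb? The level is ωB97M-V/def2-TZVP//B3LYP-D3(BJ)/def2-SVP in the gas phase and the energies are given in electronic energy, unless something else is named; a barrier is counted from the minimum at the reactant end of the path. Over the whole step the calculation gives a reaction energy in electronic energy between the minima at the two ends of the path at ωB97M-V/def2-TZVP//B3LYP-D3(BJ)/def2-SVP in the gas phase that comes to -45.8 kcal/mol.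

Does a surrounding medium move the barrier? Going from the gas phase to a conductor-like polarizable continuum model of acetonitrile at B3LYP-D3(BJ)/def2-SVP, in electronic energy, lowers the barrier, counted from the reactant at its lowest located minimum, by 1.1 kcal/mol. Going from the gas phase to the SMD (solvation model based on density) continuum model of toluene at B3LYP-D3(BJ)/def2-SVP, in electronic energy, moves the barrier, counted from the reactant at its lowest located minimum, by 0.5 kcal/mol, which counts as about the same.

What remains is the height itself, and a careful reader will ask how much of it hangs on the choice of functional and basis set. Keeping the structures of the saddle point and of the minima on both sides as B3LYP-D3(BJ)/def2-SVP gave them, the barrier in electronic energy above the minimum at the reactant end of the path in the gas phase is 12.5 kcal/mol at B3LYP-D3(BJ)/def2-SVP, 12.0 kcal/mol at B3LYP-D3(BJ)/6-31G(d), 10.8 kcal/mol at B3LYP-D3(BJ)/def2-TZVP, 17.5 kcal/mol at M06-2X/6-311+G(d,p) and 17.3 kcal/mol at ωB97M-V/def2-TZVP. The blind forecast of 27.0 kcal/mol for the barrier in electronic energy above the minimum at the reactant end of the path at ωB97M-V/def2-TZVP//B3LYP-D3(BJ)/def2-SVP in the gas phase came out 9.7 kcal/mol too high.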